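`COC(=O)[C:5](S(C)(=O)=O)=[N+:8]=[N-:4].c1cc([C:9]#[CH:6])ccn1`

Student: How far along its path does the saddle point of this step lie, and does the step go with the others of its class?

Tutor: Start with the ring in which the bonds change: at the saddle point the reacting atoms C5, N8, N4, C9 and C6 form a ring of five atoms. Those atoms come from two molecules, and the reaction as drawn shows which atom comes from which: `COC(=O)[C:5](S(C)(=O)=O)=[N+:8]=[N-:4].c1cc([C:9]#[CH:6])ccn1>>COC(=O)[C@@:5]1(S(C)(=O)=O)[N:8]=[N:4][C:9](c2ccncc2)=[CH:6]1`. As drawn, from left to right, this step is a 1,3-dipolar cycloaddition of a diazo compound to an alkyne.

Take the diazo compound, `COC(=O)[C:5](=[N+:8]=[N-:4])S(C)(=O)=O`, atom by atom. Its reacting chain is C5, N8 and N4. N8 is the central nitrogen, with a formal plus charge, and N4 is the terminal nitrogen, with a formal minus charge. C5 carries no hydrogen. Besides N8 it bears two groups: a methyl ester group, joined through its carbonyl carbon, and a methylsulfonyl group, joined through sulfur.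

Now the alkyne, `[CH:6]#[C:9]c1ccncc1`. Its triple bond joins C9 and C6. C6 is the terminal carbon and carries a hydrogen. C9 carries a pyridine ring, attached through the ring carbon opposite the ring nitrogen.

Next, trace these atoms into the product, `COC(=O)[C@:5]1(S(C)(=O)=O)[CH:6]=[C:9](c2ccncc2)[N:4]=[N:8]1`. C5-C6 forms, joining the diazo carbon to the terminal alkyne carbon. N4-C9 forms, joining the terminal nitrogen to the carbon that bears the pyridine ring. These are the two new bonds, and as drawn none breaks. C5-N8 drops to a single bond. C6-C9, a triple bond in the alkyne, is drawn as a double bond in the product. N8-N4 is drawn as a double bond on each side of the arrow.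

The product is a ring of five atoms, running C5, N8, N4, C9, C6 and back to C5, and it is drawn with no formal charges. C5 is now a stereocentre with four single bonds, to N8, to C6, to the ester group and to the methylsulfonyl group. C9 keeps its pyridine ring and C6 keeps its hydrogen.

At B3LYP-D3(BJ)/def2-SVP in the gas phase: electronic energies, counted from the complex of the two partners; a bond's progress is the share made of its change in Wiberg bond order between the path's two ends. 25.0 kcal/mol up to the saddle point, -37.8 kcal/mol from end to end of the path. At the saddle point C5-C6 measures 2.12 Å (bond order 0.37) and N4-C9 measures 2.34 Å (bond order 0.25). There the two forming bonds have come 29% of their way on the mean; in its class, 233 steps computed alike, the median is 27% and eight of ten lie between 23% and 30%: this step lies at the upper edge of that span, within a point of its end. Of these steps the half with a reaction energy of -44.0 kcal/mol or under has its saddle points at a median of 25%, the other half at 28%: in this class the bonds have come less far at the saddle points of the more downhill steps; this step is of the less downhill half. Three classes, computed alike and ordered by their median reaction energies, each with that median and, behind it, the median of how far the bonds have come at its saddle points: this step's class, 233 steps: -44.0 kcal/mol, 27%; a [2+2] cycloaddition of two ketenes to a cyclobutane-1,3-dione, 68 steps: -27.8 kcal/mol, 39%; a loss of carbon monoxide from a furan-2,3-dione to an alpha-oxoketene, 158 steps: +18.8 kcal/mol, 69%. Eight of ten or more of the steps of this step's class keep within 4 points of its median; allow for as much on a next step of the class; less far the more downhill that next step is.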